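Read from `O=[S@@:8](c1ccccc1Cl)[O:2][CH2:1][C:3]#[CH:9]>>O=[S:8](c1ccccc1Cl)([CH:9]=[C:3]=[CH2:1])=[O:2]`, the bonds to be made and broken are C9-S8 and C1-O2. As drawn, from left to right, this step is a [2,3] rearrangement of a propargyl sulfinate to an allenyl sulfone. In the reactant S8 is a stereocentre as drawn, and it bears a doubly bound oxygen, the singly bound O2 and a benzene ring with a chlorine on the carbon next to the one attached to sulfur. O2 is joined to the methylene carbon C1, and C1 to C3, the inner carbon of a terminal alkyne whose outer carbon C9 carries one hydrogen. At the saddle point the reacting atoms S8, O2, C1, C3 and C9 form a ring of five atoms. In the product S8 bears two doubly bound oxygens, O2 among them, and the new bond to C9, and it is no stereocentre as drawn. C3-C1 rises to a double bond, and C9-C3, a triple bond in the reactant, is a double bond in the product, which gives an allene with one hydrogen on C9 and two on C1. On geometries from B3LYP-D3(BJ)/def2-SVP throughout: electronic energies in the gas phase, with barriers from the reactant at its lowest located minimum. 33.4 kcal/mol at B3LYP-D3(BJ)/def2-SVP, 28.3 kcal/mol at ωB97M-V/def2-TZVP: this step's barrier moves by -5.1 kcal/mol between the two. That move has a median of -4.6 kcal/mol in its class (85 steps computed alike) and runs from -6.4 kcal/mol to +0.5 kcal/mol in eight of ten: this step lies inside that span. In size the class's median move, -4.6 kcal/mol, stays under the allowance, so the allowance matters more; the class's median added to the barrier at B3LYP-D3(BJ)/def2-SVP estimates the barrier at ωB97M-V/def2-TZVP for a next step computed alike, 5.1 kcal/mol being the allowance: no fewer than eight of ten counted steps lay within the allowance. With no median added, this step's two barriers, 33.4 kcal/mol and 28.3 kcal/mol, are 5.1 kcal/mol apart; the sum with the median, 28.8 kcal/mol, is 0.5 kcal/mol off, within the allowance. This step belongs to the 85 steps counted.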